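Let us start with the bonds, and you can follow them on the labelled reaction `C[C:9]#[C:5][NH2:3].C/[CH:2]=[CH:1]/N>>C[C:9]1([C-:5]=[NH2+:3])[CH:1](N)[CH:2]1C`. C1-C9 forms and C2-C9 forms. That is all the making there is, and as drawn nothing breaks outright. What pays for the new bonds? In the alkene partner `C/[CH:2]=[CH:1]/N`, C1-C2 drops to a single bond. In the alkyne partner `C[C:9]#[C:5][NH2:3]`, C5-C9 drops to a single bond, while N3-C5 rises to a double bond. Look at what that leaves you with in `C[C:9]1([C-:5]=[NH2+:3])[CH:1](N)[CH:2]1C`. C9 is now joined to both C1 and C2, which are still joined to each other, so a cyclopropane has closed. C9 keeps its methyl group, C1 keeps its amino group, C2 keeps its methyl group. C5 hangs outside the new ring, carries a formal negative charge and is doubly bonded to N3, which carries the formal positive charge.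

And at the saddle point? Three of the five labelled atoms form a ring there, and a bond that changes lies outside it. The saddle point and the minima on both sides of it were optimised at B3LYP-D3(BJ)/def2-SVP in the gas phase. The other levels are single points on those geometries.

Now the question you meet whenever a barrier is quoted: how high is it, and by how much does the number differ when the level is exchanged? One convention before any energy: unless something else is named, an energy here is an electronic energy at B3LYP-D3(BJ)/def2-SVP in the gas phase, and a barrier is counted from the separated molecules.

Take the shifts in turn. You begin with the same basis set: set against B3LYP-D3(BJ)/def2-SVP, B3LYP/def2-SVP//B3LYP-D3(BJ)/def2-SVP raises the barrier, counted from the separated molecules, by 7.5 kcal/mol, both in electronic energy in the gas phase. Then comes the next name on our list: set against B3LYP-D3(BJ)/def2-SVP, M06-2X/def2-TZVP//B3LYP-D3(BJ)/def2-SVP raises the barrier, counted from the separated molecules, by 8.7 kcal/mol, both in electronic energy in the gas phase. What of the remaining one? There, set against B3LYP-D3(BJ)/def2-SVP, ωB97M-V/def2-TZVP//B3LYP-D3(BJ)/def2-SVP raises the barrier, counted from the separated molecules, by 8.3 kcal/mol, both in electronic energy in the gas phase.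

With the shifts in your notes, you can write down the barriers themselves in the same order: on the geometries optimised at B3LYP-D3(BJ)/def2-SVP, the saddle point's and those of the minima on both sides, the barrier in electronic energy above the separated molecules in the gas phase comes to 28.4 kcal/mol at B3LYP-D3(BJ)/def2-SVP, 35.9 kcal/mol at B3LYP/def2-SVP, 37.1 kcal/mol at M06-2X/def2-TZVP and 36.7 kcal/mol at ωB97M-V/def2-TZVP.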